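Two ethyl groups sit on the sulfur of the starting material, and its nitrogen carries a benzoyl group with a fluorine at the meta position of the ring: `CC[S@@:9]([CH2:4][CH3:1])=[N:7]C(=O)c1cccc(F)c1>>[CH2:1]=[CH2:4].CC[S:9][NH:7]C(=O)c1cccc(F)c1`. The step drawn here, read from left to right, is a syn elimination of a sulfilimine over five centres, the nitrogen taking the beta hydrogen, giving an alkene and a sulfenamide.

S9 is the sulfur and N7 the nitrogen, and the starting material is drawn neutral, with no formal charge on either atom. N7 is bonded to S9 on one side and to the carbonyl carbon of the benzoyl group on the other, and it bears no hydrogen in the starting material. One of the two ethyl groups takes part in the bond changes: C4 is its methylene carbon, bonded to S9, and C1 is its methyl carbon, which holds H1. Three bonds are marked as changing on the drawing. C4-S9 breaks. H1-C1 breaks, and H1 passes from C1 to N7, where H1-N7 forms. C1-C4, a single bond in the starting material, rises to a double bond in ethene, one of the two products. The other product is the sulfenamide, in which S9 has one ethyl group and N7 has the former H1 and the benzoyl group. The bond between sulfur and nitrogen is drawn double in the starting material and single in the sulfenamide.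

As its zero a barrier has the reactant at its lowest located minimum; nothing was optimised in a solvent model: the gas-phase geometries are kept, and the energy in such a model is computed on them as they are; all barriers rest on electronic energies from B3LYP-D3(BJ)/def2-SVP. This step has a barrier of 26.2 kcal/mol in the gas phase and one of 27.3 kcal/mol in a conductor-like polarizable continuum model of toluene, and the shift is +1.1 kcal/mol. With 75 steps of this class counted, the shift of the barrier has +1.7 kcal/mol as its median and +0.7 kcal/mol to +2.5 kcal/mol as the span of eight in ten; this step belongs to those counted and lies within that span. As for a further step of this class, the class's rule gives that step's barrier in the conductor-like model of toluene as the one in the gas phase plus 1.7 kcal/mol, plus or minus 1.0 kcal/mol, the span's greatest distance from the median; such a margin leaves the continuum model's own error aside; more than half of the median shift is margin here (1.0 kcal/mol of 1.7 kcal/mol): the direction carries to a further step, the size much less so. This step's barrier by the rule is 26.2 kcal/mol plus 1.7 kcal/mol, which is 27.9 kcal/mol; the barrier computed in the conductor-like model of toluene is 27.3 kcal/mol, so that 0.6 kcal/mol lies between the two, inside the margin; with nothing added the gap would be 1.1 kcal/mol. With the geometries unchanged, a better level, ωB97M-V/def2-TZVP, gives this step a gas-phase barrier of 36.4 kcal/mol.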